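`FC(F)(F)[C:2]#[N+:5][O-:9].C[C:7](C)=[N:1]CC#N`

The ring in which the bonds change has five atoms, C2, N5, O9, C7 and N1, and they come from the two molecules of `FC(F)(F)[C:2]#[N+:5][O-:9].C[C:7](C)=[N:1]CC#N>>C[C:7]1(C)[O:9][N:5]=[C:2](C(F)(F)F)[N:1]1CC#N`. As drawn, from left to right, this step is a 1,3-dipolar cycloaddition of a nitrile oxide to an imine. In the first molecule, C2 carries the trifluoromethyl group and is joined by a triple bond to N5; N5 bears a positive formal charge and is bonded to O9, which bears a negative one. In the second molecule, C7 carries two methyl groups and is joined by a double bond to N1, and N1 carries a methylene group with a cyano group on it. Two bonds form, C2-N1 and O9-C7, and the product holds a five-membered ring. N1-C7 drops to a single bond, and C2-N5 is drawn as a double bond in the product.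

How high does the saddle point of this step stand above the two separated molecules? And how does that figure move in passing from one kind of energy to the next?

Energies are given in electronic energy at ωB97M-V/def2-TZVP//B3LYP-D3(BJ)/def2-SVP in the gas phase, unless something else is named, and a barrier is counted from the separated molecules. For the bare electronic energy, the calculation finds a barrier of 8.7 kcal/mol in electronic energy above the separated molecules at ωB97M-V/def2-TZVP//B3LYP-D3(BJ)/def2-SVP in the gas phase. Zero-point energy is the first term to enter, and the saddle point then carries a barrier of 9.4 kcal/mol in electronic energy with zero-point energy above the separated molecules at ωB97M-V/def2-TZVP//B3LYP-D3(BJ)/def2-SVP in the gas phase. Going from electronic energy to electronic energy with zero-point energy at B3LYP-D3(BJ)/def2-SVP in the gas phase moves the barrier, counted from the separated molecules, by 0.7 kcal/mol, which counts as about the same. Enthalpy comes next, with a barrier of 9.0 kcal/mol in enthalpy above the separated molecules at ωB97M-V/def2-TZVP//B3LYP-D3(BJ)/def2-SVP in the gas phase. Going from electronic energy to enthalpy at B3LYP-D3(BJ)/def2-SVP in the gas phase moves the barrier, counted from the separated molecules, by 0.3 kcal/mol, which counts as about the same.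

What happens at the free energy? Here the computed value is a barrier of 24.0 kcal/mol in free energy (harmonic, 1 atm) above the separated molecules at ωB97M-V/def2-TZVP//B3LYP-D3(BJ)/def2-SVP in the gas phase. Going from electronic energy to free energy (harmonic, 1 atm) at B3LYP-D3(BJ)/def2-SVP in the gas phase raises the barrier, counted from the separated molecules, by 15.3 kcal/mol. The treatment of the low modes is the next setting, and it yields a barrier of 23.5 kcal/mol in free energy (low modes after Grimme, 1 atm) above the separated molecules at ωB97M-V/def2-TZVP//B3LYP-D3(BJ)/def2-SVP in the gas phase. Going from electronic energy to free energy (low modes after Grimme, 1 atm) at B3LYP-D3(BJ)/def2-SVP in the gas phase raises the barrier, counted from the separated molecules, by 14.8 kcal/mol.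

One setting remains. The standard state of a free energy for dissolved molecules is a fixed reference concentration, to which the free energy of every species is referred. On that reference, the harmonic treatment yields a barrier of 22.1 kcal/mol in free energy (harmonic, 1 M) above the separated molecules at ωB97M-V/def2-TZVP//B3LYP-D3(BJ)/def2-SVP in the gas phase. Going from electronic energy to free energy (harmonic, 1 M) at B3LYP-D3(BJ)/def2-SVP in the gas phase raises the barrier, counted from the separated molecules, by 13.4 kcal/mol. The treatment after Grimme yields a barrier of 21.6 kcal/mol in free energy (low modes after Grimme, 1 M) above the separated molecules at ωB97M-V/def2-TZVP//B3LYP-D3(BJ)/def2-SVP in the gas phase. Going from electronic energy to free energy (low modes after Grimme, 1 M) at B3LYP-D3(BJ)/def2-SVP in the gas phase raises the barrier, counted from the separated molecules, by 12.9 kcal/mol.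

Where does the step lead? The path has a reaction energy in electronic energy between the minima at the two ends of the path at ωB97M-V/def2-TZVP//B3LYP-D3(BJ)/def2-SVP in the gas phase that comes to -42.3 kcal/mol. It also has a reaction energy in electronic energy between the minima at the two ends of the path at B3LYP-D3(BJ)/def2-SVP in the gas phase that comes to -35.5 kcal/mol.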